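Let us begin with what we can read straight off the drawing, `[CH2:6]=[CH:5]/[C:11](=[CH:4]\[CH:9]=[CH:3]/[CH3:2])OC`. At one end of the chain sits a methyl group, carbon C2, and H2 is one of its hydrogens. C2 is attached to C3, and C3 is double-bonded to C9. C9 is attached to C4, and C4 is double-bonded to C11. C11 carries two groups: a methoxy group and a vinyl group made up of C5 and C6.

Two paths leave from here, and they differ in where H2 lands. In the one-seven hydrogen shift to EZ-alkenes, the H2-C2 bond breaks and the H2-C6 bond forms. C2-C3, C9-C4 and C11-C5 rise to double bonds, while C3-C9, C4-C11 and C5-C6 drop to single bonds. The product on this path is `[CH2:2]=[CH:3]/[CH:9]=[CH:4]\[C:11](=[CH:5]/[CH3:6])OC`. In the one-five hydrogen shift to Z-alkene, the H2-C2 bond breaks and the H2-C11 bond forms. C2-C3 and C9-C4 rise to double bonds, while C3-C9 and C4-C11 drop to single bonds. The vinyl group stays as drawn, and the product is `C=C/C=C\[C@@H](C=C)OC`.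

What would a forecaster expect from these structures alone? The forecaster reasoned that a flexible open chain should favour the hydrogen's longer journey. It argued that the shift to C11 would turn the methoxy carbon into a saturated one and would break the conjugation of the oxygen lone pair with the chain. The forecaster thought that the one-seven shift would keep the methoxy group on a doubly bonded carbon. It expected the growing conjugation of the product triene to lower that transition structure. The forecaster expected that the one-seven shift would have the lower barrier. It guessed the size of the gap as well.

What follows is electronic energy at ωB97M-V/def2-TZVP on geometries from B3LYP-D3(BJ)/def2-SVP in the gas phase wherever nothing else is named, with each barrier counted from the reactant at its lowest located minimum. Concerning the order of the two barriers, the blind forecast that the one-seven hydrogen shift to EZ-alkenes path would have the lower barrier holds: the barrier in electronic energy above the reactant at its lowest located minimum at ωB97M-V/def2-TZVP//B3LYP-D3(BJ)/def2-SVP in the gas phase on the one-five hydrogen shift to Z-alkene path, 45.2 kcal/mol, is higher than that on the one-seven hydrogen shift to EZ-alkenes path, 31.4 kcal/mol. The blind forecast of 9.0 kcal/mol for the gap by which the one-seven hydrogen shift to EZ-alkenes path would lie below the other, both barriers taken in electronic energy above the reactant at its lowest located minimum at ωB97M-V/def2-TZVP//B3LYP-D3(BJ)/def2-SVP in the gas phase, came out 4.8 kcal/mol too small.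

Now we walk each path to its transition state. The bond orders are of Wiberg's kind, in the IAO basis, at B3LYP-D3(BJ)/def2-SVP. Take the shift out to C6. The saddle point there shows lengths of 1.38 Å for H2-C6 and 1.36 Å for H2-C2 at the transition state of the one-seven hydrogen shift to EZ-alkenes path. H2-C6 has covered 47% of the way to its product bond order, and H2-C2 has covered 51% of the way to its product bond order. H2-C2 and H2-C6 are about equally far along at the transition state of the one-seven hydrogen shift to EZ-alkenes path.

Now the shift to C11. Its saddle point shows lengths of 1.46 Å for H2-C11 and 1.45 Å for H2-C2 at the transition state of the one-five hydrogen shift to Z-alkene path. H2-C11 has covered 48% of the way to its product bond order, and H2-C2 has covered 53% of the way to its product bond order. The transition state is central in both paths.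

We can now set the two paths against each other. The one-seven hydrogen shift to EZ-alkenes path is favoured over the one-five hydrogen shift to Z-alkene path, of the paths computed. Side by side, the barrier in electronic energy above the reactant at its lowest located minimum at ωB97M-V/def2-TZVP//B3LYP-D3(BJ)/def2-SVP in the gas phase of the one-seven hydrogen shift to EZ-alkenes path lies 13.8 kcal/mol below that of the one-five hydrogen shift to Z-alkene path. As a second reading of the pair, the barrier in electronic energy above the reactant at its lowest located minimum at B3LYP-D3(BJ)/def2-SVP in the gas phase on the one-seven hydrogen shift to EZ-alkenes path, 25.4 kcal/mol, is lower than that on the one-five hydrogen shift to Z-alkene path, 44.0 kcal/mol. Turning to the two product sides, the reaction energy in electronic energy between the separate, relaxed molecules of the two sides at ωB97M-V/def2-TZVP//B3LYP-D3(BJ)/def2-SVP in the gas phase on the one-seven hydrogen shift to EZ-alkenes path, 2.5 kcal/mol, is lower than that on the one-five hydrogen shift to Z-alkene path, 10.3 kcal/mol.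

What sets the two transition states apart? We look at the one bond that both paths break. Where H2 leaves C2, the share of its change in bond order that H2-C2 has made at the transition state of the one-five hydrogen shift to Z-alkene path, 53%, and that at the transition state of the one-seven hydrogen shift to EZ-alkenes path, 51%, are about the same. Its length at the saddle point is a separate question: H2-C2 at the transition state of the one-five hydrogen shift to Z-alkene path, 1.45 Å, is longer than that bond at the transition state of the one-seven hydrogen shift to EZ-alkenes path, 1.36 Å.

Does the H2-C2 distance at the transition state go with the barrier in this pair?

In this pair the lower barrier in electronic energy above the reactant at its lowest located minimum at ωB97M-V/def2-TZVP//B3LYP-D3(BJ)/def2-SVP in the gas phase goes with the shorter H2-C2 distance at the transition state.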